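Which bonds have to be made and broken in `C/[CH:5]=[CH:2]/[CH:9]=[CH2:8].CO/[CH:4]=[CH:3]/C=O>>CO[C@H:4]1[C@@H:5](C)[CH:2]=[CH:9][CH2:8][C@@H:3]1C=O`? Two bonds form, C8-C3 and C5-C4. C3-C4 drops to a single bond, C2-C5 drops to a single bond, C8-C9 drops to a single bond, and C9-C2 rises to a double bond. The methyl group stays on C5, the methoxy group on C4 and the formyl group on C3, and the new ring counts six atoms: C3, C4, C5, C2, C9 and C8. The step drawn here, read from left to right, is a Diels-Alder reaction. At the transition state the reacting atoms form a ring of six atoms, and its shape is exo, with formyl as the reference group.

What has to be known next? How high is the saddle point between the two ends of this step, and what exactly does the word barrier mean for it? One saddle point can carry several numbers, all correct, each answering a different question. A sceptic asks which quantity is being quoted and from which zero, and only then accepts a figure.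

The convention comes ahead of any figure: here the level is ωB97M-V/def2-TZVP//B3LYP-D3(BJ)/def2-SVP in the gas phase, energies are told in electronic energy and a barrier is measured from the separated molecules, save where something else is named. For the bare electronic energy, the calculation finds a 25.1 kcal/mol barrier at ωB97M-V/def2-TZVP//B3LYP-D3(BJ)/def2-SVP in the gas phase, in electronic energy, above the separated molecules.

Is that the height of a molecule that vibrates? Once zero-point energy enters, the saddle point stands at a 26.8 kcal/mol barrier at ωB97M-V/def2-TZVP//B3LYP-D3(BJ)/def2-SVP in the gas phase, in electronic energy with zero-point energy, above the separated molecules. What do the thermal terms of the enthalpy contribute? Here the computed figure is a 25.9 kcal/mol barrier at ωB97M-V/def2-TZVP//B3LYP-D3(BJ)/def2-SVP in the gas phase, in enthalpy, above the separated molecules.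

The free energy of activation is the free-energy difference between the saddle point and the separated molecules in their standard state, the quantity that enters a rate expression. Treating every mode as harmonic, the calculation arrives at a 40.1 kcal/mol barrier at ωB97M-V/def2-TZVP//B3LYP-D3(BJ)/def2-SVP in the gas phase, in free energy (harmonic, 1 atm), above the separated molecules. And the low modes, which a harmonic treatment handles with the same formula as all the others? Treated after Grimme, they give a 40.5 kcal/mol barrier at ωB97M-V/def2-TZVP//B3LYP-D3(BJ)/def2-SVP in the gas phase, in free energy (low modes after Grimme, 1 atm), above the separated molecules.

One choice is still open: the standard state. With harmonic modes, a molar standard state gives a 38.2 kcal/mol barrier at ωB97M-V/def2-TZVP//B3LYP-D3(BJ)/def2-SVP in the gas phase, in free energy (harmonic, 1 M), above the separated molecules. With the low modes after Grimme, the same standard state gives a 38.6 kcal/mol barrier at ωB97M-V/def2-TZVP//B3LYP-D3(BJ)/def2-SVP in the gas phase, in free energy (low modes after Grimme, 1 M), above the separated molecules.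

Where does the step lead? The step shows a -23.1 kcal/mol reaction energy at B3LYP-D3(BJ)/def2-SVP in the gas phase, in electronic energy, between the minima at the two ends of the path. The step has a -28.4 kcal/mol reaction energy at ωB97M-V/def2-TZVP//B3LYP-D3(BJ)/def2-SVP in the gas phase, in electronic energy, between the minima at the two ends of the path.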